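Methyl member: `Cc1ccc([S@H+:6][SiH2-:1])cc1>>Cc1ccc([S:6][SiH3:1])cc1`. Trifluoromethyl member: `FC(F)(F)c1ccc([S@H+:6][SiH2-:1])cc1>>FC(F)(F)c1ccc([S:6][SiH3:1])cc1`. The two reactions shown share their class: either one, taken from left to right as drawn, is a shift of a hydrogen from sulfur to silicon in the Lewis adduct of a silylene with a single thiol molecule, the second half of the insertion into the S-H bond, computed in the gas phase.

One change separates the two drawings: the methyl group of the methyl member is a trifluoromethyl group in the trifluoromethyl member. Left-hand side, for both members: S6 carries three bonds, to a ring carbon, to Si1 and to H6, and it has a formal plus charge. Si1 has a formal minus charge and two hydrogens of its own. Right-hand side: a neutral molecule, with both formal charges gone. S6 has two bonds, to the ring carbon and to Si1, and Si1 has three hydrogens, the former H6 being one of them. So in both reactions Si1-H6 forms and S6-H6 breaks.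

Now the group itself. On both sides it is attached to a carbon of the six-membered ring, para to the carbon that bears S6. It sits further off from the atoms whose bonds change: the ring stands between the group and S6, and S6 stands between the ring and Si1.

The reaction energies compared come from the single level B3LYP-D3(BJ)/def2-SVP, for the gas phase; right-hand side less left-hand side, taken between the reactant and the product, each at its lowest located minimum: that is either member's reaction energy; reactants and products keep the structures optimised at B3LYP-D3(BJ)/def2-SVP, where their harmonic frequencies are computed as well; lower means more negative or less positive, and a lower member is named only where the two differ by more than 1.0 kcal/mol; zero-point correction means adding, for each molecule, the energy that its harmonic vibrations keep at absolute zero.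

In electronic energy the reaction energy of the methyl member is -45.6 kcal/mol and that of the trifluoromethyl member -47.5 kcal/mol; the trifluoromethyl member's reaction energy is the lower of the two, by 1.9 kcal/mol.

The methyl member has a reaction energy of -44.8 kcal/mol in the zero-point-corrected energy, the trifluoromethyl member one of -46.5 kcal/mol: a difference of 1.7 kcal/mol, and the trifluoromethyl member lies lower.

Run the trifluoromethyl member's reaction forwards and the methyl member's backwards, on paper: the energy of that exchange is the trifluoromethyl member's reaction energy less the methyl member's.

Between electronic energy and the zero-point-corrected energy the shifts in reaction energy are +0.8 kcal/mol for the methyl member, +1.0 kcal/mol for the trifluoromethyl member; the difference reads -1.9 kcal/mol in electronic energy and -1.7 kcal/mol in the zero-point-corrected energy and so changes by 0.2 kcal/mol.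

From 117 reactions of this class 123 pairs were formed and counted: the median shift of a reaction energy is 0.8 kcal/mol in size, the median change of a difference 0.1 kcal/mol; eight in ten differences change by 0.2 kcal/mol or less; a lower member is named in electronic energy in 60 pairs; in the zero-point-corrected energy that member stays lower in 54, gives way in none, and the call is too close in 6; the pairs counted for the class include this pair.

On a further pair from this class, no correction is applied: the difference in electronic energy is taken over in the zero-point-corrected energy, and eight times out of ten that misses by 0.2 kcal/mol or less; of the 60 ranked pairs the ranking survives in 54; a difference changes by 0.1 kcal/mol in the median, a reaction energy on its own shifts by 0.8 kcal/mol: at least twice as much; the 0.2 kcal/mol reflects how the differences scatter, not how accurate the harmonic treatment is.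

For this pair the rule is off by 0.2 kcal/mol, a miss within the 0.2 kcal/mol that covers eight pairs in ten; the trifluoromethyl member stays the lower member, in electronic energy and in the zero-point-corrected energy.

How often such an estimate holds was counted on some computed cases of the class; for further cases it may hold less often.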